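`CC(C[CH:8](C)C)[C:2](=O)[OH:6]`

Reading the drawing from the acid end: the carboxyl carbon C2 bears a carbonyl oxygen and the hydroxyl oxygen O6, and its neighbour is a methine carbon with a methyl group. A methylene links that methine to C8, a tertiary carbon with two methyl groups and H8. The reaction, with labels on the reacting atoms: `CC(C[CH:8](C)C)[C:2](=O)[OH:6]>>CC1C[C:8](C)(C)[C:2]1=O.[OH2:6]`. The class of this step gathers steps that start from one molecule, drawn from two public data sets and recomputed alike, in each of which, as here, a carbon-carbon bond forms, a hydrogen-oxygen bond forms, a carbon-hydrogen bond breaks and a carbon-oxygen bond breaks. For the class it counts which bonds change and which of them share an atom, nothing else in the molecule; no member has more than 10 non-hydrogen atoms. The reactant `C[CH:8](C)CC(C)[C:2](=O)[OH:6]` is a branched carboxylic acid, and the step splits it into two molecules. C8-H8 breaks and C2-O6 breaks: C8 gives up its hydrogen and C2 its hydroxyl oxygen. C8-C2 forms, joining the branched end of the chain to the acid carbon, and the methine and the methylene are the two carbons that stand between C2 and C8 in the chain. O6-H8 forms: O6 starts with one hydrogen of its own, takes on H8 and leaves as water, `[OH2:6]`. At the saddle point the reacting atoms C8, H8, O6 and C2 form a ring of four atoms. The other product, `CC1C[C:8](C)(C)[C:2]1=O`, is a cyclobutanone, a ring of four carbons closed by the new carbon-carbon bond. C2 is now a ketone carbon bonded to the methine carbon and C8, and C8 is a quaternary carbon bearing its two methyl groups. Electronic energies in the gas phase, barriers from the minimum at the reactant end of the path; both levels on geometries from B3LYP-D3(BJ)/def2-SVP. -1.0 kcal/mol: by so much this step's barrier moves from B3LYP/def2-SVP, 88.4 kcal/mol, to B3LYP-D3(BJ)/def2-SVP, 87.4 kcal/mol. The class's own record, 37 steps computed alike: a median move of -0.8 kcal/mol, eight of ten from -1.6 kcal/mol to -0.3 kcal/mol: this step lies inside that span. What carries over to a next step computed alike is the barrier at B3LYP/def2-SVP plus the class's median, with an allowance of 0.8 kcal/mol, as an estimate of the barrier at B3LYP-D3(BJ)/def2-SVP: in the class itself that held for eight of ten or more of the steps. Two distances for this step: 1.0 kcal/mol between its barriers at B3LYP/def2-SVP and at B3LYP-D3(BJ)/def2-SVP as they stand, 0.2 kcal/mol once the median is added (87.6 kcal/mol): the latter is within the allowance. The 37 steps counted include this step.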